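The drawn reaction is `O=c1o[cH:4][c:2](C(F)(F)F)[cH:7][cH:3]1.[CH:6]#[CH:1]>>O=C1O[C@@H:4]2[C:2](C(F)(F)F)=[CH:7][C@H:3]1[CH:6]=[CH:1]2`. In the ring, C3 stands next to the carbonyl carbon and C4 stands next to the ring oxygen. The trifluoromethyl group sits on C2, a direct neighbour of C4. The two-carbon partner is acetylene, `[CH:6]#[CH:1]`, whose ends are C6 and C1. Two bonds form, C3-C6 and C4-C1, and the product is the bicyclic lactone `O=C1O[C@H]2C=C[C@@H]1C=C2C(F)(F)F`.

The one change sits on C6, an atom of a forming bond. In the oxazol-2-yl member, a ring of that name replaces the hydrogen on C6. The partner is then `C#Cc1ncco1` and the product `O=C1O[C@@H]2C=C(c3ncco3)[C@H]1C=C2C(F)(F)F`.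

The forecaster thought bare acetylene a poor partner for this ring. Its frontier orbitals were expected to lie distant from those of the ring in both directions. An oxazol-2-yl group conjugated with the triple bond should raise the occupied orbital and lower the empty one, and it should shrink the orbital gap. Such conjugation should also spread any charge or spin gathering on C6 and C1. The forecaster judged that any cost of placing the ring on C6 would be small beside the electronic gain. The forecaster concluded that the oxazol-2-yl member would have the lower barrier by a clear gap.

Energies are given in electronic energy at ωB97M-V/def2-TZVP//B3LYP-D3(BJ)/def2-SVP in the gas phase, unless something else is named, and a barrier is counted from the separated molecules. On the direction of the effect, the blind forecast that the oxazol-2-yl member would have the lower barrier holds: the barrier in electronic energy above the separated molecules at ωB97M-V/def2-TZVP//B3LYP-D3(BJ)/def2-SVP in the gas phase for the hydrogen member, 22.6 kcal/mol, is higher than that for the oxazol-2-yl member, 20.8 kcal/mol. The blind forecast of 3.0 kcal/mol for the gap by which the oxazol-2-yl member would lie below the other, both barriers taken in electronic energy above the separated molecules at ωB97M-V/def2-TZVP//B3LYP-D3(BJ)/def2-SVP in the gas phase, came out 1.2 kcal/mol too large, which counts as a hit. In the calculation, the barrier in electronic energy above the separated molecules at ωB97M-V/def2-TZVP//B3LYP-D3(BJ)/def2-SVP in the gas phase of the oxazol-2-yl member lies 1.8 kcal/mol below that of the hydrogen member.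

The oxazol-2-yl ring stands on C6. The next bonds to ask about are C3-C6 and C4-C1. In the optimised structures, C4-C1 at the transition state of the hydrogen member, 2.16 Å, is shorter than C3-C6, 2.31 Å, and C4-C1 at the transition state of the oxazol-2-yl member, 2.16 Å, is shorter than C3-C6, 2.34 Å. The bond orders are of Wiberg's kind, in the IAO basis, at B3LYP-D3(BJ)/def2-SVP. Across the pair, the two members are about the same in the C3-C6 distance, the C4-C1 distance, the share of its change in bond order that C3-C6 has made and the share of its change in bond order that C4-C1 has made, all at the transition state. Along the path, the transition state is early in both members. At the product end of the step, the reaction energy in electronic energy between the separate, relaxed molecules of the two sides at ωB97M-V/def2-TZVP//B3LYP-D3(BJ)/def2-SVP in the gas phase for the oxazol-2-yl member, -46.0 kcal/mol, is lower than that for the hydrogen member, -41.0 kcal/mol. Finally, the barrier in electronic energy above the separated molecules at B3LYP-D3(BJ)/def2-SVP in the gas phase for the hydrogen member, 18.4 kcal/mol, is higher than that for the oxazol-2-yl member, 15.7 kcal/mol.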